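Notes to self, starting from the drawing: `C/[N+:7]([CH2-:3])=[CH:5]/[C:2](C)=O.C/[CH:6]=[CH:9]\OC(F)(F)F>>C[N:7]1[CH2:3][C@H:9](OC(F)(F)F)[C@H:6](C)[C@H:5]1[C:2](C)=O`.

On the left, C3 is a bare methylene end with the formal negative charge. It is bonded to N7, which has the formal positive charge and a methyl group. C5, the other end of this three-atom unit, carries one hydrogen and an acetyl group, attached through C2. On the alkene, C6 carries one hydrogen and a methyl group, and C9 carries one hydrogen and a trifluoromethoxy group, attached through its oxygen. So each alkene carbon has one substituent, and the two substituents differ.

Matching the labels across the arrow: C5-C6 forms and C3-C9 forms, two new bonds, and C6-C9 and C5-N7 each drop to a single bond. The product has a five-membered ring running N7, C3, C9, C6, C5 and back to N7, with the acetyl group on C5, the methyl group on C6 and the trifluoromethoxy group on C9.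

As drawn, from left to right, this step is a 1,3-dipolar cycloaddition of an azomethine ylide to an alkene.

The saddle point in these notes is the endo one, with the acetyl carbonyl group s-cis to the C5-N7 double bond. It and the minima on both sides were optimised at B3LYP-D3(BJ)/def2-SVP in the gas phase, and each other level is a single point on those structures.

Open questions for later me: how high is this saddle point at the geometry's own level? Which way does each shift go from there, and by how much? What is the reaction energy at each level?

Convention for these notes: unless something else is named, barriers are counted from the separated molecules and given in electronic energy, in the gas phase, at B3LYP-D3(BJ)/def2-SVP.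

Shifts come first, one stop at a time, with the geometry's own level as the reference. The first stop is the other level whose name starts the same way: set against B3LYP-D3(BJ)/def2-SVP, B3LYP/6-31G(d)//B3LYP-D3(BJ)/def2-SVP raises the barrier, counted from the separated molecules, by 9.7 kcal/mol; both barriers are in electronic energy in the gas phase. The second stop leaves that name behind: set against B3LYP-D3(BJ)/def2-SVP, PBE0-D3(BJ)/def2-TZVP//B3LYP-D3(BJ)/def2-SVP raises the barrier, counted from the separated molecules, by 2.8 kcal/mol; both barriers are in electronic energy in the gas phase. The last two stops are the levels whose names begin with omega. At the third stop, set against B3LYP-D3(BJ)/def2-SVP, ωB97X-D/6-311+G(d,p)//B3LYP-D3(BJ)/def2-SVP raises the barrier, counted from the separated molecules, by 3.5 kcal/mol; both barriers are in electronic energy in the gas phase. At the fourth stop, set against B3LYP-D3(BJ)/def2-SVP, ωB97M-V/def2-TZVP//B3LYP-D3(BJ)/def2-SVP raises the barrier, counted from the separated molecules, by 4.3 kcal/mol; both barriers are in electronic energy in the gas phase.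

Now the barriers themselves, in that order, with the geometry's own level at the head. The reference is a barrier of 3.0 kcal/mol at B3LYP-D3(BJ)/def2-SVP in the gas phase, in electronic energy, above the separated molecules. The first stop has a barrier of 12.7 kcal/mol at B3LYP/6-31G(d)//B3LYP-D3(BJ)/def2-SVP in the gas phase, in electronic energy, above the separated molecules. The second stop has a barrier of 5.8 kcal/mol at PBE0-D3(BJ)/def2-TZVP//B3LYP-D3(BJ)/def2-SVP in the gas phase, in electronic energy, above the separated molecules. The third stop comes with a barrier of 6.5 kcal/mol at ωB97X-D/6-311+G(d,p)//B3LYP-D3(BJ)/def2-SVP in the gas phase, in electronic energy, above the separated molecules. The fourth stop closes the row with a barrier of 7.3 kcal/mol at ωB97M-V/def2-TZVP//B3LYP-D3(BJ)/def2-SVP in the gas phase, in electronic energy, above the separated molecules.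

Last question, the reaction energies, same order again. The reference level has a -51.1 kcal/mol reaction energy at B3LYP-D3(BJ)/def2-SVP in the gas phase, in electronic energy, between the separate, relaxed molecules of the two sides. The first stop has a -44.1 kcal/mol reaction energy at B3LYP/6-31G(d)//B3LYP-D3(BJ)/def2-SVP in the gas phase, in electronic energy, between the separate, relaxed molecules of the two sides. The second stop has a -54.3 kcal/mol reaction energy at PBE0-D3(BJ)/def2-TZVP//B3LYP-D3(BJ)/def2-SVP in the gas phase, in electronic energy, between the separate, relaxed molecules of the two sides. The third stop comes with a -58.1 kcal/mol reaction energy at ωB97X-D/6-311+G(d,p)//B3LYP-D3(BJ)/def2-SVP in the gas phase, in electronic energy, between the separate, relaxed molecules of the two sides. The fourth stop closes the row with a -57.4 kcal/mol reaction energy at ωB97M-V/def2-TZVP//B3LYP-D3(BJ)/def2-SVP in the gas phase, in electronic energy, between the separate, relaxed molecules of the two sides.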